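I write the drawing down before anything else: `C/[N:5]=[N+:4](\C)[N-:8]C.Cl[C:3]#[CH:7]>>C[N:5]1[N:4](C)[N:8](C)[C:3](Cl)=[CH:7]1`.

The forecaster thought of one transition state in which both new bonds should form. The step drawn here, read from left to right, is a 1,3-dipolar cycloaddition of an azimine to an alkyne. Partner A is `C/[N:5]=[N+:4](\C)[N-:8]C`, which bears N4, N5 and N8, and partner B is `[CH:7]#[C:3]Cl`, which bears C3 and C7.

I read the atoms one at a time. N4 stands in the middle of the chain, with a methyl group and a formal positive charge. N5 is joined to it by a double bond. N8 is joined to it by a single bond and bears the formal negative charge. Each end nitrogen has a methyl group of its own. In partner B, C3 bears the chlorine and C7 bears the hydrogen, and a triple bond joins the two.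

Which atoms meet which? The labels settle it. Two bonds form: N5-C7 and N8-C3. The ring that closes has five atoms, three nitrogens and two carbons. Nothing leaves, and every methyl group stays on its nitrogen. In the product, N5-N4 drops to a single bond and C7-C3 is drawn as a double bond. That much I can commit to from the drawing alone.

Now I go back to the forecaster's reasoning. The forecaster reasoned that the methyl groups on the three nitrogens would push electron density into partner A. It expected partner A to act as the electron-rich partner and partner B as the acceptor. It reasoned that the chlorine on C3 should lower the empty frontier orbital of the alkyne. The forecaster judged that a reactive dipole and a small alkyne should meet easily.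

Then the lengths. The forecaster mistakenly argued that the formally anionic end N8 should be the most nucleophilic terminus, though the two end nitrogens are substituted alike and share the negative charge by resonance. It expected N8 to attack C3, where the halogen should concentrate the acceptor orbital. It expected N8-C3 to be a little shorter than N5-C7 at the transition state.

Then the place on the path. The forecaster reasoned that two strong new bonds should release a great deal of energy. It expected an early transition state with long forming bonds.

I leave the reasoning there and open the calculation. I want the finished bonds as my yardstick, so I start at the far end. The product end of the path has an N5-C7 distance of 1.42 Å at the product end of the path and an N8-C3 distance of 1.42 Å.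

Back at the saddle point, the optimised structure has an N5-C7 distance of 2.18 Å at the transition state. The forecast of 2.30 Å for N5-C7 is 0.12 Å longer than the calculated value and counts as a hit. The other new bond stands at an N8-C3 distance of 2.22 Å. The forecast of 2.24 Å for N8-C3 is 0.02 Å longer than the calculated value and counts as a hit.

Lengths alone are not enough for me. I want to know how far the bonding has come. The charges are IAO charges and the bond orders are of Wiberg's kind, in the IAO basis, at B3LYP-D3(BJ)/def2-SVP. The forming bonds carry a bond order of 0.30 for N5-C7 at the transition state and a bond order of 0.28 for N8-C3. The bonds of the two old frameworks stand at a bond order of 1.33 for N5-N4, a bond order of 2.49 for C7-C3 and a bond order of 1.33 for N4-N8. The two forming bonds have made 26% of their change in bond order on average. The blind forecast that the transition state would be early holds: this is an early transition state.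

Is there an intermediate on the way? The path has a single stage, and along the path N5-C7 and N8-C3 change together.

Where has the charge gone by the saddle point? Partner A has given up 0.12 e of charge at the transition state, and partner B has taken up 0.12 e of charge at the transition state.

Now the energies. The level is ωB97M-V/def2-TZVP//B3LYP-D3(BJ)/def2-SVP in the gas phase and the energies are given in electronic energy, unless something else is named; a barrier is counted from the separated molecules. I take the whole step before the climb. From one side to the other, the calculation has a reaction energy of -59.2 kcal/mol in electronic energy between the separate, relaxed molecules of the two sides at ωB97M-V/def2-TZVP//B3LYP-D3(BJ)/def2-SVP in the gas phase.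

What does the climb consist of? I split it into the cost of distorting each partner and the gain from their contact. The 21.1 kcal/mol of electronic energy to distort partner A, the 11.3 kcal/mol of electronic energy to distort partner B and the electronic interaction energy of -12.1 kcal/mol between them add up to the barrier of 20.3 kcal/mol in electronic energy above the separated molecules at B3LYP-D3(BJ)/def2-SVP in the gas phase. The electronic distortion energy of partner A at B3LYP-D3(BJ)/def2-SVP in the gas phase, 21.1 kcal/mol, is larger than that of partner B, 11.3 kcal/mol.

Does a surrounding continuum change the climb? I try two cases. Going from the gas phase to the SMD (solvation model based on density) continuum model of toluene at B3LYP-D3(BJ)/def2-SVP, in electronic energy, lowers the barrier, counted from the separated molecules, by 1.6 kcal/mol. Going from the gas phase to the SMD (solvation model based on density) continuum model of acetonitrile at B3LYP-D3(BJ)/def2-SVP, in electronic energy, lowers the barrier, counted from the separated molecules, by 3.2 kcal/mol.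

One question remains, the barrier itself across the methods. Keeping the structures of the saddle point and of the minima on both sides as B3LYP-D3(BJ)/def2-SVP gave them, the barrier in electronic energy above the separated molecules in the gas phase is 20.3 kcal/mol at B3LYP-D3(BJ)/def2-SVP, 19.7 kcal/mol at PBE0-D3(BJ)/def2-SVP, 23.9 kcal/mol at ωB97X-D/def2-SVP, 26.6 kcal/mol at ωB97X-D/def2-TZVP and 24.6 kcal/mol at ωB97M-V/def2-TZVP. The blind forecast of 11.0 kcal/mol for the barrier in electronic energy above the separated molecules at ωB97M-V/def2-TZVP//B3LYP-D3(BJ)/def2-SVP in the gas phase lies 13.6 kcal/mol under the calculated value.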